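`N#C[C:1]([C:8]1=[C:9]([CH3:7])CCCC1)=[O:4]>>N#C/[C:1](=[C:8]1\CCCC[C:9]1=[CH2:7])[OH:4]`

`C1CC[C:8]([CH:1]=[O:4])=[C:9]([CH3:7])C1>>C1CC/[C:8](=[CH:1]/[OH:4])[C:9](=[CH2:7])C1`

Each of the two reactions drawn here, read from left to right, is a [1,5] sigmatropic shift of hydrogen from a methyl group, cis to the carbonyl group, to the oxygen of an enone or enal, giving a dienol.

Same skeleton in the cyano member and the hydrogen member: a six-membered carbon ring with one double bond between two neighbouring ring carbons. In the labels, that double bond is C9-C8. C9 carries the methyl carbon C7, and one of the methyl hydrogens is H7, the atom that shifts. C8 carries the carbonyl carbon C1, which is double-bonded to O4. The bond changes are the same for both: H7-C7 breaks and H7-O4 forms. Along the chain between those two ends, C7-C9 rises to a double bond, C9-C8 drops to a single bond, C8-C1 rises to a double bond and C1-O4 drops to a single bond. The one changed group stands on C1: a cyano group in the cyano member, a plain hydrogen in the hydrogen member. C1 neither gains nor loses a neighbouring atom in the shift, and it is bonded directly to O4, the atom that takes up H7. Each product is a dienol. C7 ends up as a terminal methylene carbon on C9, and C8 is double-bonded to C1, which now bears a hydroxyl group made of O4 and the former H7.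

All barriers here come from one level, B3LYP-D3(BJ)/def2-SVP, in the gas phase; the two barriers have the same kind of zero: the reactant at its lowest located minimum; the geometries come from B3LYP-D3(BJ)/def2-SVP for both kinds of energy, the harmonic frequencies from the same level; gaps of 1.0 kcal/mol or less are left uncalled; 298.15 K and 1 atm, ideal gas, are the conditions of the free energies. The barriers in electronic energy are 27.5 kcal/mol for the cyano member and 30.2 kcal/mol for the hydrogen member; between the two lies a gap of 2.7 kcal/mol, the cyano member being the lower. In free energy one finds a barrier of 25.8 kcal/mol for the cyano member and of 28.3 kcal/mol for the hydrogen member; the gap is 2.5 kcal/mol, and the lower barrier is the cyano member's. With the change of the kind of energy the cyano member's barrier moves by -1.7 kcal/mol and the hydrogen member's by -1.9 kcal/mol; the gap between the two, counted as the hydrogen member's barrier less the cyano member's, changes from +2.7 kcal/mol to +2.5 kcal/mol, by 0.2 kcal/mol. Over 199 counted pairs, made of 138 reactions of this class, by size, the median move is 1.6 kcal/mol for a barrier and 0.2 kcal/mol for a gap, and eight gaps of ten move by 0.4 kcal/mol or less; of the 77 pairs with a called gap in electronic energy the order is the same in free energy for 66, the other way round for none and too close to call for 11; the class's count takes in this pair too. For a further pair of this class, the gap in free energy is usually found within 0.4 kcal/mol of the gap in electronic energy; a barrier by itself moves by 1.6 kcal/mol in the median, at least twice as far as a gap (0.2 kcal/mol); these numbers leave aside how near the harmonic treatment comes to the truth. Here the gap moves by 0.2 kcal/mol, which is within the allowance of 0.4 kcal/mol; the pair's order holds: the cyano member has the lower barrier in electronic energy and in free energy.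

How often such an estimate holds was counted on some computed cases of the class; for further cases it may hold less often.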